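`C/[CH:3]=[CH:7]/[CH:8]=[CH:5]/C.FC(F)[CH:4]=[O:6]`

Start with what the drawings alone can settle. The diene `C/[CH:3]=[CH:7]/[CH:8]=[CH:5]/C` carries a methyl group on each end carbon, C3 and C5. Its partner is an aldehyde with C4 bonded to O6, and the group on C4 is the one thing that varies. In `C/[CH:3]=[CH:7]/[CH:8]=[CH:5]/C.FC(F)[CH:4]=[O:6]>>C[C@@H:3]1[CH:7]=[CH:8][C@H:5](C)[O:6][C@H:4]1C(F)F` that group is difluoromethyl, and in `C/[CH:3]=[CH:7]/[CH:8]=[CH:5]/C.Clc1ccccc1[CH:4]=[O:6]>>C[C@@H:3]1[CH:7]=[CH:8][C@H:5](C)[O:6][C@H:4]1c1ccccc1Cl` it is 2-chlorophenyl. Nothing else differs. The change therefore sits directly on an atom that gains a bond. Two bonds form, C3-C4 and C5-O6. C3-C7 and C8-C5 drop to single bonds, C7-C8 rises to a double bond, and C4-O6 drops to a single bond.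

What should a group on C4 do to the barrier? The forecaster reasoned that the difluoromethyl group would pull density from the carbonyl group and make C4 more electrophilic. It expected the empty orbital of the carbonyl group to lie lower as well. The forecaster thought that conjugation would stabilise the 2-chlorophenyl aldehyde in its ground state, and that part of this stabilisation would be lost at the transition state. The forecaster concluded that the difluoromethyl member would have the lower barrier, and it guessed a size for the gap.

Before any barrier is named, the terms of the count must be clear: the level is ωB97M-V/def2-TZVP//B3LYP-D3(BJ)/def2-SVP in the gas phase, the energies are given in electronic energy and a barrier is counted from the separated molecules, unless something else is named. The members are compared by their exo transition states, and the endo ones are left out. The blind forecast that the difluoromethyl member would have the lower barrier holds: the barrier in electronic energy above the separated molecules at ωB97M-V/def2-TZVP//B3LYP-D3(BJ)/def2-SVP in the gas phase for the 2-chlorophenyl member, 23.4 kcal/mol, is higher than that for the difluoromethyl member, 18.8 kcal/mol. On the size of the separation, the blind forecast of 5.0 kcal/mol for the gap by which the difluoromethyl member would lie below the other, both barriers taken in electronic energy above the separated molecules at ωB97M-V/def2-TZVP//B3LYP-D3(BJ)/def2-SVP in the gas phase, came out 0.4 kcal/mol too large, which counts as a hit. From one member to the other, the barrier in electronic energy above the separated molecules at ωB97M-V/def2-TZVP//B3LYP-D3(BJ)/def2-SVP in the gas phase of the 2-chlorophenyl member lies 4.6 kcal/mol above that of the difluoromethyl member. How much of this hangs on the level? A second reading comes from the level of the geometries: the barrier in electronic energy above the separated molecules at B3LYP-D3(BJ)/def2-SVP in the gas phase for the 2-chlorophenyl member, 18.1 kcal/mol, is higher than that for the difluoromethyl member, 11.2 kcal/mol.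

The barriers alone say nothing about the transition states. The group stands on C4. The bond to ask about next is C3-C4, the one that forms on that atom. Here C3-C4 at the transition state of the 2-chlorophenyl member, 2.13 Å, is longer than that bond at the transition state of the difluoromethyl member, 2.09 Å. The other end of the carbonyl group needs the same check: C5-O6 at the transition state of the difluoromethyl member, 2.06 Å, is longer than that bond at the transition state of the 2-chlorophenyl member, 1.93 Å.

What charge sits on the reacting atoms, and how far has each bond come? The terms need fixing: by bond order is meant the Wiberg bond order in the IAO basis, by charge the IAO charge, at B3LYP-D3(BJ)/def2-SVP. At the atom that carries the group, the charge on C4 at the transition state of the 2-chlorophenyl member, 0.14 e, is more positive than that at the transition state of the difluoromethyl member, 0.11 e. For the remaining reacting atoms, the two members are about the same in the charge on C3, the charge on C5 and the charge on O6, all at the transition state. How evenly do the two new bonds develop in the 2-chlorophenyl member? At the transition state of the 2-chlorophenyl member, C3-C4 and C5-O6 are about equally far along. Where does each transition state sit on its path? The transition state of the difluoromethyl member is early, and the transition state of the 2-chlorophenyl member is central.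

Where does the step end? The reaction energy in electronic energy between the separate, relaxed molecules of the two sides at ωB97M-V/def2-TZVP//B3LYP-D3(BJ)/def2-SVP in the gas phase for the difluoromethyl member, -32.5 kcal/mol, is lower than that for the 2-chlorophenyl member, -25.3 kcal/mol.

Does the C5-O6 distance at the transition state go along with the barrier?

In this pair the lower barrier in electronic energy above the separated molecules at ωB97M-V/def2-TZVP//B3LYP-D3(BJ)/def2-SVP in the gas phase goes with the longer C5-O6 distance at the transition state.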